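At the reactant end of the path, before any bond has started to change, the substrate is a single open-chain molecule. As drawn, the step reads `COC/[CH:5]=[CH:6]/[CH2:4][SiH:8](C)C>>COC[C@H:5]([CH:6]=[CH2:4])[SiH:8](C)C`. As drawn, from left to right, this step is a 1,3-silyl shift of an allylsilane.

In the reactant the silicon atom Si8 carries one hydrogen and two methyl groups, and its fourth bond goes to the methylene carbon C4. C4 is joined by a single bond to C6, and C6 is joined by a double bond to C5. C6 and C5 each carry one hydrogen. C5 also carries a methoxymethyl group: a methylene carbon, then an oxygen, then a methyl group. The double bond is drawn trans, with C4 and that methylene carbon on opposite sides of it. The three carbons C4, C6 and C5 make up the allyl unit. Silicon stands on one end of this unit, at C4, and the methoxymethyl group stands on the other end, at C5.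

The step carries Si8 from one end of the allyl unit to the other. Si8-C5 forms. Si8-C4 breaks. C4-C6 rises to a double bond, and C6-C5 drops to a single bond. The drawing asks for nothing else: the hydrogen and the two methyl groups stay on Si8, and the methoxymethyl group stays on C5, with its oxygen untouched.

The product reads differently at each reacting atom. C4 is now the methylene end of a vinyl group, and C6 is the inner carbon of that group, still with its one hydrogen. C5 bears four different substituents: its hydrogen, the silyl group around Si8, the methoxymethyl group, and the vinyl group made up of C6 and C4. C5 is therefore a stereocentre in the product, which is drawn as a single enantiomer, and the reactant has no stereocentre. At the carbon that silicon leaves, C4, there are two hydrogens and one carbon neighbour, C6. At the carbon that silicon reaches, C5, there are one hydrogen and two carbon neighbours, C6 and the methylene carbon of the methoxymethyl group.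

Energies are electronic, at B3LYP-D3(BJ)/def2-SVP in the gas phase, counted from the minimum at the reactant end of the path; how far a bond has come means the share made of its change in Wiberg bond order between the path's two ends. 50.7 kcal/mol up to the saddle point, +3.4 kcal/mol from end to end of the path. At the saddle point Si8-C5 measures 2.37 Å (bond order 0.25) and Si8-C4 measures 2.36 Å (bond order 0.24). On the mean the two forming and breaking bonds have come 51% of their way at the saddle point; the 45 steps of its class computed alike show a median of 52%, eight of ten between 50% and 54%: this step lies at the lower edge of that span, within a point of its end. These steps split at their median reaction energy, +4.2 kcal/mol: the less uphill half has its saddle points at a median of 51%, the other half at 53%: in this class the bonds have come less far at the saddle points of the less uphill steps; this step is of the less uphill half. Taken class by class, 116 classes computed alike: the classes' saddle points lie at a median of 27% in the third with the most downhill median reaction energies (-107.7 kcal/mol to -31.9 kcal/mol), 40% in the middle third, 51% in the third at the uphill end (-6.0 kcal/mol to +37.8 kcal/mol); this step's class, at +4.2 kcal/mol, belongs to the last third; for related steps textbooks know this direction, the more downhill the earlier the saddle point, as the Hammond postulate. In 0 of every 100 steps of this step's class the bond that stands in Si8-C5's place is further along at the saddle point than the one in Si8-C4's, in 100 the other way round; in 0 the two are level or no call can be made; in this step Si8-C4 is the further along. On a next step of this step's class allow for 2 points to either side of the class's median: eight of ten or more of its steps lie within that; less far the less uphill that next step is.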